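In `C[C:7](Cl)=[C:4]=O.CC(C)[CH:3]=[C:9]=O>>CC(C)[C@H:3]1[C:4](=O)[C@@:7](C)(Cl)[C:9]1=O` the bonds to be made are C7-C9 and C4-C3, while C7-C4 and C3-C9 each drop to a single bond. As drawn, from left to right, this step is a [2+2] cycloaddition of two ketenes to a cyclobutane-1,3-dione. The left-hand molecule, `C[C:7](Cl)=[C:4]=O`, is a ketene whose end carbon C7 bears a methyl group and a chlorine atom; its central carbon C4 bears the oxygen. The right-hand molecule, `CC(C)[CH:3]=[C:9]=O`, is a ketene whose end carbon C3 bears one hydrogen and an isopropyl group; its central carbon C9 bears the oxygen. Each new bond joins the central carbon of one ketene to the end carbon of its partner. The product, `CC(C)[C@H:3]1[C:4](=O)[C@@:7](C)(Cl)[C:9]1=O`, is a four-membered ring of carbon atoms, running C3, C4, C7, C9 and back to C3. C4 and C9 stand opposite each other in this ring, each as a ketone carbon with its doubly bonded oxygen. C7 and C3 form the other opposite pair, and both are drawn as stereocentres with a defined configuration. The energies are electronic, in the gas phase; by reaction energy is meant the difference between the separate, relaxed molecules of the two sides; both levels are run on one set of geometries, from B3LYP-D3(BJ)/def2-SVP. The reaction energy of this step is -28.8 kcal/mol at B3LYP/def2-SVP, -36.1 kcal/mol at B3LYP-D3(BJ)/def2-SVP: the reaction energy shifts by -7.3 kcal/mol. Among the 52 steps counted for this class, the median shift is -7.3 kcal/mol and eight of ten fall between -7.9 kcal/mol and -5.2 kcal/mol; this step is among those counted and lies inside that span. Given a further step of the class, the estimate of the reaction energy at B3LYP-D3(BJ)/def2-SVP is the value at B3LYP/def2-SVP less 7.3 kcal/mol; the margin is 2.1 kcal/mol, that span's farthest reach from its median; what the margin covers is the shift's spread among the counted steps, not the error of either level. Worked on this step, -28.8 kcal/mol less 7.3 kcal/mol makes -36.1 kcal/mol: the value at B3LYP-D3(BJ)/def2-SVP, to the tenth.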